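`[H]/N=C\[CH:6]([NH:3]C)[NH:2][CH2:8]C`

Take C8-N3, C8-N2, N3-C6 and C6-N2: which of these bonds have to be made, and which broken? You read that off the reaction: `[H]/N=C\[CH:6]([NH:3]C)[NH:2][CH2:8]C>>[H]/N=C\[CH:6]=[N:2]\[H].C[NH:3][CH2:8]C`. What changes in this step is this: a carbon-nitrogen bond forms, two carbon-nitrogen bonds break and a carbon-nitrogen single bond becomes a double bond; the class of this step holds steps that start from one molecule, taken from a public data set and computed anew, that share one pattern of such changes with it. For the class it counts which bonds change and which of them share an atom, nothing else in the molecule; no member has more than 10 non-hydrogen atoms.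

Now the answer, label by label. C8-N3 forms, C8-N2 and N3-C6 break, and C6-N2 rises to a double bond. What does the reactant look like? It is one open-chain molecule, `[H]/N=C\[CH:6]([NH:3]C)[NH:2][CH2:8]C`, with C6 at its centre. C6 bears one hydrogen, N2, N3 and an imine carbon, which is doubly bonded to a nitrogen carrying a hydrogen. What sits on N2? One hydrogen and C8, the methylene carbon of an ethyl group. And on N3? One hydrogen and a methyl group.

Where does the ethyl group end up? On N3: the new C8-N3 bond gives the amine `C[CH2:8][NH:3]C`, in which N3 bears the ethyl group, the methyl group and a hydrogen. The other product, `[H]/N=C\[CH:6]=[N:2]\[H]`, has two imine groups joined through their carbons, and N2 now bears C6 by a double bond. And at the saddle point? The reacting atoms C6, N2, C8 and N3 form a ring of four atoms.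

Gas phase, electronic energies, barriers from the minimum at the reactant end of the path; the geometries come from B3LYP-D3(BJ)/def2-SVP. At B3LYP-D3(BJ)/def2-SVP this step's barrier is 80.2 kcal/mol, at ωB97M-V/def2-TZVP 83.6 kcal/mol: a move by +3.4 kcal/mol. Over 162 steps of the class, computed alike, that change has a median of +0.1 kcal/mol; its middle eight tenths run from -2.4 kcal/mol to +4.5 kcal/mol: this step lies inside that span. The class's median move is small, +0.1 kcal/mol, so it is the allowance that counts; the barrier at ωB97M-V/def2-TZVP of a next step computed alike is estimated by its barrier at B3LYP-D3(BJ)/def2-SVP with the class's median added, give or take 4.4 kcal/mol: of the steps counted, eight of ten or more bear that out. If nothing is added, this step's barrier at B3LYP-D3(BJ)/def2-SVP is 3.4 kcal/mol off the one at ωB97M-V/def2-TZVP; the sum with the median, 80.3 kcal/mol, is 3.3 kcal/mol off, within the allowance. The 162 steps counted include this step.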